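`C1CC1[C:2]#[N+:3][O-:7].COC[C:4]#[CH:5]>>COC[c:4]1[o:7][n:3][c:2](C2CC2)[cH:5]1`

`C1CC1[C:2]#[N+:3][O-:7].C[C:4]#[CH:5]>>C[c:4]1[o:7][n:3][c:2](C2CC2)[cH:5]1`

As drawn, from left to right, either reaction is a 1,3-dipolar cycloaddition of a nitrile oxide to an alkyne.

Both reactions share one dipole, cyclopropanecarbonitrile oxide: a cyclopropyl ring sits on C2, C2 is triply bonded to the positively charged N3, and N3 carries the negatively charged O7. Each partner is a terminal alkyne with the triple bond C5-C4, and C5 carries a hydrogen atom in both. In the methoxymethyl member and the methyl member alike, two bonds form: C2-C5 joins the carbon of the dipole to the terminal carbon of the alkyne, and O7-C4 joins the oxygen of the dipole to the inner carbon of the alkyne. No bond breaks. C2-N3 drops to a double bond, and C5-C4 drops to a double bond. The one group that is changed stands on C4, an atom that gains a new bond. In the methoxymethyl member the alkyne is methyl propargyl ether, with a methylene on C4 that leads through an ether oxygen to a methyl group; in the methyl member the alkyne is propyne, with a methyl group on C4. Each product is an isoxazole, a five-membered ring running O7, N3, C2, C5, C4 and back to O7, with the cyclopropyl ring on C2, a hydrogen atom on C5 and the changed group on C4.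

One set of geometries, from B3LYP-D3(BJ)/def2-SVP, serves both levels; the numbers compared are electronic energies in the gas phase; for either member a barrier is the height above the separated molecules; two barriers that lie 1.0 kcal/mol or less apart count as too close to call.

The methoxymethyl member's barrier stands at 13.4 kcal/mol and the methyl member's at 15.2 kcal/mol at B3LYP/def2-SVP: the methoxymethyl member has the lower barrier, by 1.8 kcal/mol.

At B3LYP-D3(BJ)/def2-SVP the barrier is 8.1 kcal/mol for the methoxymethyl member and 10.1 kcal/mol for the methyl member, a gap of 2.0 kcal/mol with the methoxymethyl member as the lower.

With the change of level the methoxymethyl member's barrier moves by -5.3 kcal/mol and the methyl member's by -5.1 kcal/mol; with its sign, as the methyl member's barrier less the methoxymethyl member's, the gap reads +1.8 kcal/mol and then +2.0 kcal/mol: a move of 0.2 kcal/mol.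

Taking the counted pairs of the class together, 101 pairs of 82 reactions, by size, the median move is 6.1 kcal/mol for a barrier and 0.5 kcal/mol for a gap, and eight gaps of ten move by 1.0 kcal/mol or less; of the 51 pairs whose gap is called at B3LYP/def2-SVP, the order at B3LYP-D3(BJ)/def2-SVP is the same in 40, the reverse in none and too close to call in 11; this pair is among those counted.

As for a further pair of this class, the gap at B3LYP/def2-SVP stands for the gap at B3LYP-D3(BJ)/def2-SVP, give or take 1.0 kcal/mol in eight cases of ten; against a gap's 0.5 kcal/mol, a barrier's own median move is 6.1 kcal/mol: twice as much or more; how true either level is lies outside these numbers.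

Here the gap moves by 0.2 kcal/mol, which is within the allowance of 1.0 kcal/mol; the order of the two holds, with the methoxymethyl member the lower at B3LYP/def2-SVP as at B3LYP-D3(BJ)/def2-SVP.

How often such an estimate holds was counted on some computed cases of the class; for further cases it may hold less often.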